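`O=c1o[cH:7][cH:2][cH:3][c:5]1Cl.c1ccc([C:4]#[CH:6])nc1`

Chlorine sits on C5, and C5 is bonded to the carbonyl carbon of the six-membered lactone ring. At the other end of the same ring, C7 is bonded to the ring oxygen and carries a hydrogen. C2 and C3 lie between them, each with one hydrogen, so the four carbons C7, C2, C3 and C5 run in a row. In the alkyne, C4 bears the pyridyl group, attached through the ring carbon next to the pyridine nitrogen, and C6 is the terminal carbon with its hydrogen. The step reads `O=c1o[cH:7][cH:2][cH:3][c:5]1Cl.c1ccc([C:4]#[CH:6])nc1>>O=C1O[C@H:7]2[CH:2]=[CH:3][C@:5]1(Cl)[CH:6]=[C:4]2c1ccccn1`. The step drawn here, read from left to right, is a Diels-Alder reaction of a 2-pyrone with an alkyne. Two bonds form, C5-C6 and C7-C4, and the lactone bridge spans C5 and C7 in the bicyclic structure on the right. C6-C4 is drawn triple on the left and double on the right, and C3-C2 is drawn double on the right.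

The forecaster reasoned that the lactone carbonyl and the chlorine would make the ring a poor diene. It thought that the pyridyl group would also withdraw mildly, so neither partner should be strongly activated. The forecaster argued that an alkyne should be a poorer partner than an alkene. The delocalisation of the ring should also be lost, and that loss would cost energy. The forecaster reasoned that both costs would fall on the barrier above the complex. The forecaster mistook the terminal alkyne carbon C6 for the more nucleophilic end, though a withdrawing pyridyl group makes it the electrophilic one. It also mistook C5 for the more electrophilic diene end, which in this pyrone is C7. On those premises, C5-C6 was thought to form earlier than C7-C4. Both new bonds should close in the same event, so the path should have one stage. The transition state should lie roughly midway, with each new bond partly formed. The forecaster judged that position central.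

Energies now enter, and unless something else is named, an energy here is an electronic energy at B3LYP-D3(BJ)/def2-SVP in the gas phase, and a barrier is counted from the complex of the two partners. By bond order is meant the Wiberg bond order in the IAO basis, by charge the IAO charge. On the two new bonds C5-C6 and C7-C4, at 4% of the stretch of the path in which the bonds change the electronic energy at B3LYP-D3(BJ)/def2-SVP in the gas phase is 13.0 kcal/mol above the complex of the two partners, with C5-C6 at 2.61 Å (bond order 0.06), C7-C4 at 2.57 Å (0.06). Where does the transition state lie on this stretch? The transition state comes at 41% of the stretch of the path in which the bonds change. The blind forecast that the transition state would be central does not hold: the two forming bonds have made 34% of their change in bond order at the transition state, on average: by that measure (under 40% early, over 60% late) it is early; where it lies on the way, in per cent of the stretch, is another measure. How high is that transition state? The computed climb comes out as a barrier of 24.4 kcal/mol in electronic energy above the complex of the two partners at ωB97M-V/def2-TZVP//B3LYP-D3(BJ)/def2-SVP in the gas phase. Beside it stands a barrier of 22.1 kcal/mol in electronic energy above the complex of the two partners at B3LYP-D3(BJ)/def2-SVP in the gas phase. The blind forecast of 27.0 kcal/mol for the barrier in electronic energy above the complex of the two partners at B3LYP-D3(BJ)/def2-SVP in the gas phase came out 4.9 kcal/mol too high.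

Do C5-C6 and C7-C4 change together or one after the other? C5-C6 is half changed at 55% of the stretch of the path in which the bonds change, and C7-C4 is half changed at 50% of that stretch. On the sequence, the blind forecast that C5-C6 would change before C7-C4 along the path has the numbers leaning against it: they put C7-C4 ahead, though not by enough on every measure for a firm call. The forecast that the path would run in one stage holds: the path runs in one stage. Turning again to C5-C6 and C7-C4, at 51% of the stretch of the path in which the bonds change the electronic energy at B3LYP-D3(BJ)/def2-SVP in the gas phase is 20.6 kcal/mol above the complex of the two partners, with C5-C6 at 2.18 Å (bond order 0.44), C7-C4 at 2.04 Å (0.50). At 51% of that stretch the path is not yet at its end: the energy there lies 53.2 kcal/mol above the minimum at the product end of the path. The calculation gives a reaction energy of -32.6 kcal/mol in electronic energy between the minima at the two ends of the path at B3LYP-D3(BJ)/def2-SVP in the gas phase.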